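Here is today's step on the board: `CN(c1[cH:5][cH:9][c:2](cc1)NC(/C=C/[C@@H]1C[C@@H]([C@@H](C1)O)O)=O)C.[CH3:7]>>[C@@H]1(C[C@@H](/C=C/C(N[C:2]2C=CC(=[CH:5][C@@H:9]2[CH3:7])N(C)C)=O)C[C@H]1O)O`.

The forecaster reasoned at once that the ring would pay for this addition with its aromatic character. In kind, the step is an addition of a small carbon radical to a carbon of a six-membered aromatic ring.

Now read the drawing with me. C2 carries the amide nitrogen, C9 is its neighbour in the ring, and C5 is the next ring atom. As drawn, C9-C7 forms, and C9-C2 and C5-C9 each drop to a single bond.

What would you predict from that alone? The forecaster expected a real barrier from the loss of the aromatic ring. It reasoned that the new sigma bond would make the step exothermic overall. The forecaster concluded that the transition state should be early. The incoming methyl carbon would then sit well outside normal bonding distance.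

What about the substituents? The unpaired electron was expected to spread over C2, C5 and the ring carbon para to C9. The forecaster argued that the lone pair of the amide nitrogen would stabilize the spin at C2. That should lower the barrier slightly compared with plain benzene. The forecaster judged the polar effects to be small. The forecaster assumed that the distant acrylamide chain and diol ring would act only through weak dispersion attraction. That attraction should trim the barrier a bit.

So much for reasoning from the drawing; now you can open the calculation. Geometries and energies rest on a neural network potential named OrbMol v2. Throughout what comes next, the measure is gas-phase electronic energy, from the isolated molecules.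

What does the whole step release? The two sides differ by a -18.5 kcal/mol reaction energy between the separate, relaxed molecules of the two sides.

And how high is the climb? The methyl radical and the substrate face an 8.4 kcal/mol barrier. The blind forecast of 7.5 kcal/mol for the barrier turned out 0.9 kcal/mol too low. The path was traced from one starting conformer.

Now look at the geometry, beginning with the two ring bonds at the attacked carbon. The calculation yields C9-C2 measuring 1.39 Å at the start of the path and C5-C9 at 1.38 Å at the start of the path. Next come C9-C2 at 1.42 Å at the transition state and C5-C9 at 1.41 Å in the transition state. Then you reach C9-C2 at 1.50 Å at the path's end, C5-C9 at 1.50 Å at the path's end and C9-C7 at 1.55 Å at the product end of the path.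

What is left to check? That leaves the new bond at the saddle point. The calculation puts C9-C7 at 2.19 Å at the saddle point. The forecast of 2.32 Å for C9-C7 turned out 0.13 Å too long. The potential imitates ωB97M-V with def2-TZVPD. One shift fitted to DFT on steps of this kind raised the energy of the separated reactants by four tenths of a kcal/mol.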